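A: Start from the drawing, `CC(=O)c1[c:9]([O:4][CH2:11][CH:5]=[CH2:12])[cH:10][cH:3][cH:2][cH:1]1`. The benzene ring carries an acetyl group on the carbon next to C9, and C9 holds the ether oxygen O4. O4 is bound to the methylene C11, then come C5 and the terminal methylene C12. On the other side of C9 sits C10, which bears only a hydrogen.

B: And the product?

A: `CC(=O)C1=[CH:1][CH:2]=[CH:3][C@H:10]([CH2:12][CH:5]=[CH2:11])[C:9]1=[O:4]`. C10-C12 forms and O4-C11 breaks. C9-O4 rises to a double bond, and so does C11-C5. C5-C12 drops to a single bond. The allyl chain ends up turned round, attached through C12, with C11 as the free methylene end.

B: C10 becomes a carbon with four single bonds, so the ring keeps only two double bonds plus the new carbonyl group. What about the ring of reacting atoms?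

A: At the saddle point six of the labelled atoms, C9, O4, C11, C5, C12 and C10, form a ring, in a chair shape. C3, C2 and C1 lie outside it, in the carbocycle whose bonds shift as drawn.

B: Where do the geometries come from?

A: Saddle point and minima were optimised at B3LYP-D3(BJ)/def2-SVP; the other levels are single points on those structures.

B: Then the open questions. How high is the barrier, and how does the number differ between these levels? What does the dispersion term do?

A: The convention comes in now: what follows is electronic energy at B3LYP-D3(BJ)/def2-SVP in the gas phase wherever nothing else is named, with each barrier counted from the reactant at its lowest located minimum.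

B: Shifts before barriers, please. Begin with the dispersion term.

A: For this saddle point, at B3LYP-D3(BJ)/def2-SVP, in electronic energy, the D3(BJ) dispersion term lowers the barrier, counted from the reactant at its lowest located minimum, by 4.1 kcal/mol.

B: And the third level, on the same structures?

A: There, going from B3LYP-D3(BJ)/def2-SVP to M06-2X/6-311+G(d,p)//B3LYP-D3(BJ)/def2-SVP, in electronic energy in the gas phase, raises the barrier, counted from the reactant at its lowest located minimum, by 5.5 kcal/mol.

B: Now the barriers themselves.

A: In the same order of levels: keeping the structures of the saddle point and of the minima on both sides as B3LYP-D3(BJ)/def2-SVP gave them, the barrier in electronic energy above the reactant at its lowest located minimum in the gas phase is 32.4 kcal/mol at B3LYP-D3(BJ)/def2-SVP, 36.4 kcal/mol at B3LYP/def2-SVP and 37.8 kcal/mol at M06-2X/6-311+G(d,p).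

B: What does the loss of the benzene ring cost between the two sides?

A: At the geometry's own level the calculation has a reaction energy in electronic energy between the separate, relaxed molecules of the two sides at B3LYP-D3(BJ)/def2-SVP in the gas phase that comes to 9.2 kcal/mol.

B: With the dispersion term left out?

A: The single points yield a reaction energy in electronic energy between the separate, relaxed molecules of the two sides at B3LYP/def2-SVP//B3LYP-D3(BJ)/def2-SVP in the gas phase that comes to 9.6 kcal/mol.

B: And the remaining level?

A: For that one we have a reaction energy in electronic energy between the separate, relaxed molecules of the two sides at M06-2X/6-311+G(d,p)//B3LYP-D3(BJ)/def2-SVP in the gas phase that comes to 9.2 kcal/mol.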